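Student: How far does the barrier of a step like this one depend on the kind of calculation behind it, and what do I allow for on the next step of its class?

Tutor: Begin with the groups on the reacting atoms, as drawn in `C/[N:4]=[N+:8](\C)[N-:6]C(=O)C(F)(F)F.C1C[CH:1]=[CH:5]O1>>C[N:4]1[N:8](C)[N:6](C(=O)C(F)(F)F)[C@H:5]2OCC[C@@H:1]12`. As drawn, from left to right, this step is a 1,3-dipolar cycloaddition of an azimine to an alkene. The azimine is an open chain of three nitrogens, N4, N8 and N6. N4, at one end, carries a methyl group and is joined to N8 by a double bond. N8, the middle atom, carries the second methyl group and the formal positive charge. N6, at the other end, carries the formal negative charge and a trifluoroacetyl group, so a carbonyl carbon stands right next to it, with the trifluoromethyl group one atom further out.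

The alkene partner is a ring of five atoms, four carbons and one oxygen. Its double bond is C1-C5. C5 is bonded directly to the ring oxygen and carries one hydrogen. C1 carries one hydrogen and a ring methylene group, which leads through a second methylene group to that oxygen.

Two bonds form between the partners. N4-C1 forms at the methyl-bearing end of the chain, and N6-C5 forms at the end with the trifluoroacetyl group. In the same step, N4-N8 drops to a single bond and C1-C5 drops to a single bond. The product holds a new ring of five atoms, three nitrogens and two carbons, which shares one carbon-carbon bond with the oxygen ring, and neither formal charge remains.

Geometries from B3LYP-D3(BJ)/def2-SVP; on them electronic energies in the gas phase, barriers from the complex of the two partners. A complex of the two molecules lies 11.7 kcal/mol below them at B3LYP-D3(BJ)/def2-SVP, and the saddle point 0.7 kcal/mol below them: counted from the separated molecules the barrier would be negative, so the barriers here count from the complex. One caution: in a basis of this size each partner borrows the other's basis functions once the two are close, which lowers the complex and the transition state by a few kcal/mol against the separated molecules (basis-set superposition). Between B3LYP-D3(BJ)/def2-SVP and B3LYP-D3(BJ)/def2-TZVP this step's barrier moves by +3.1 kcal/mol: from 11.0 kcal/mol to 14.1 kcal/mol. Eight of ten of the 186 steps of its class computed alike show a move between +2.0 kcal/mol and +3.9 kcal/mol, with a median of +2.9 kcal/mol: this step lies inside that span. What to allow for on a next step of this class computed alike: 1.0 kcal/mol around the barrier at B3LYP-D3(BJ)/def2-SVP with the class's median added, as in eight of ten or more of these steps. This step's own sum, 13.9 kcal/mol, misses its barrier at B3LYP-D3(BJ)/def2-TZVP by 0.2 kcal/mol: within the allowance; without the median added the miss is 3.1 kcal/mol; this step is one of the 186 steps counted.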